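The forecaster had the drawn structures, the list of bonds that change, the method and the medium. It had no energy, no length and no bond order from the calculation. So the starting point is the same one a bench chemist has with a scheme and a pencil.

The reactant is `C/[CH:1]=[CH:3]/[CH2:9][O:5]/[CH:8]=[CH:7]\N1CCCC1` and the product is `C[C@H:1]([CH:3]=[CH2:9])[C@@H:7](N1CCCC1)[CH:8]=[O:5]`. Read off the drawing, the reactant is an allyl vinyl ether. The allyl part runs C1, C3, C9, with a methyl group on C1. The oxygen O5 links C9 to the vinyl part, C8 and C7, and C7 carries a pyrrolidine ring through its nitrogen. In the product C7 is joined to C1, and O5 is no longer joined to C9. C7-C1 forms and O5-C9 breaks. C8-O5 rises to a double bond, which gives the aldehyde, and C9-C3 rises to a double bond, which gives the vinyl end. C7-C8 drops to a single bond, and C3-C1 drops to a single bond. The six reacting atoms make a ring of six at the transition state, and the path treated is the chair one. C1 and C7 end up as two neighbouring stereocentres.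

From these structures the forecaster reasoned toward a barrier by starting with the unsubstituted parent rearrangement. It thought the nitrogen on C7 would act as a strong donor that should make C7 nucleophilic, which was a mistake, since such a donor makes the far carbon, C8, nucleophilic rather than its own. It reasoned that the same donor would push electron density toward the oxygen end, so that the cleavage of the ether bond should become easier. The methyl group on C1 was expected to get in the way of the approach and to add something to the barrier. The forecaster concluded that the donor effect should outweigh the methyl effect, so the barrier should come out under that of the parent.

For the geometry, the forecaster argued, from its mistaken premise about the nitrogen, that a nucleophilic C7 should have pushed the making of the new carbon-carbon bond along. The gap between C7 and C1 was therefore expected to be on the short side for this type of shift. The ether bond O5-C9 was expected to be stretched to the usual extent. With making and breaking both pictured as equally far along, the forecaster judged that the transition state would be central.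

Now to the optimised saddle point. It has a single imaginary frequency of 273i cm-1, and the path has a single stage. The new bond comes into view with C7-C1 at 2.62 Å at the transition state, against C7-C1 at 1.56 Å at the product end of the path. The blind forecast of 2.15 Å for C7-C1 at the transition state was 0.47 Å too short. The ether bond starts as O5-C9 at 1.42 Å at the reactant end of the path, and the saddle point has O5-C9 at 2.10 Å at the transition state. On this second distance, the forecast of 1.95 Å for O5-C9 was 0.15 Å too short, which counts as a hit.

How far has each bond come by then? A word on terms: by bond order is meant the Wiberg bond order in the IAO basis, by charge the IAO charge, at B3LYP-D3(BJ)/def2-SVP. The saddle point shows C7-C1 with a bond order of 0.18 at the transition state and O5-C9 with a bond order of 0.32. Counted as progress, C7-C1 stands at 19% of its change in bond order, while O5-C9 stands at 66% of its change in bond order. Breaking is thus ahead of making, against the forecaster's guess that they would be equally far along. The motion along the imaginary mode can be split in the same way: of the stretching of the two forming and breaking bonds in the imaginary mode, O5-C9 makes up 74%. For the pair as a whole, the two forming and breaking bonds have made 42% of their change in bond order on average at the transition state. As to where the saddle point lies between the two ends, the blind forecast that the transition state would be central holds: the transition state is central.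

That leaves the energies, and a convention for them: unless something else is named, an energy here is an electronic energy at ωB97M-V/def2-TZVP on geometries from B3LYP-D3(BJ)/def2-SVP in the gas phase, and a barrier is counted from the reactant at its lowest located minimum. For the overall change the calculation finds a -13.1 kcal/mol reaction energy in electronic energy between the separate, relaxed molecules of the two sides at ωB97M-V/def2-TZVP//B3LYP-D3(BJ)/def2-SVP in the gas phase. The climb to the chair saddle point is a barrier in electronic energy above the reactant at its lowest located minimum at ωB97M-V/def2-TZVP//B3LYP-D3(BJ)/def2-SVP in the gas phase that comes to 29.6 kcal/mol. The blind forecast of 25.0 kcal/mol for the barrier in electronic energy above the reactant at its lowest located minimum at ωB97M-V/def2-TZVP//B3LYP-D3(BJ)/def2-SVP in the gas phase was 4.6 kcal/mol too low.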